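`C[C:1](=O)[C@:4]1(c2cccnc2)[CH:9]=[CH:2][CH:8]=[CH:3]1`

The bond to be made is C1-C9 and the bond to be broken is C1-C4 in `C[C:1](=O)[C@:4]1(c2cccnc2)[CH:9]=[CH:2][CH:8]=[CH:3]1>>C[C:1](=O)[C@H:9]1[C:4](c2cccnc2)=[CH:3][CH:8]=[CH:2]1`. The step drawn here, read from left to right, is a [1,5]-sigmatropic shift of an acyl group around a cyclopentadiene ring. The reactant is a cyclopentadiene whose five ring carbons run C4, C9, C2, C8 and C3 around the ring. C4 is the saturated ring carbon and carries no hydrogen. It bears two substituents: an acetyl group, whose carbonyl carbon is C1, and a pyridine ring attached through the ring carbon meta to its nitrogen. The other four ring carbons each carry one hydrogen, and they hold the two ring double bonds, C9-C2 and C8-C3. C9 and C3 are the two ring neighbours of C4. The ring as drawn reads alike from C4 in both directions, and the new bond is drawn to C9. The acetyl group stays whole: its methyl group and its oxygen remain on C1, and C1 exchanges one ring partner for another. The pyridine ring remains attached to C4 on both sides of the reaction. Within the ring, C9-C2 drops to a single bond, C8-C3 drops to a single bond, C4-C3 rises to a double bond and C2-C8 rises to a double bond. In the product, C9 is the saturated ring carbon: it bears a hydrogen and the acetyl group, and with C2 and C4 as its ring neighbours it holds four different groups, which makes it a stereocentre. C4 is now an alkene carbon whose one substituent is the pyridine ring. Electronic energies in the gas phase, barriers from the reactant at its lowest located minimum; both levels on geometries from B3LYP-D3(BJ)/def2-SVP. +0.6 kcal/mol: by so much this step's barrier moves from B3LYP/def2-SVP, 14.9 kcal/mol, to B3LYP-D3(BJ)/def2-SVP, 15.5 kcal/mol. Among the 136 steps of its class computed alike the median move is +0.4 kcal/mol; between -0.3 kcal/mol and +1.2 kcal/mol lie eight of ten: this step lies inside that span. The class's median move, +0.4 kcal/mol, is small: what counts on a next step of this class computed alike is the allowance: the barrier at B3LYP/def2-SVP with the median added came within 0.8 kcal/mol of the barrier at B3LYP-D3(BJ)/def2-SVP in eight of ten or more of these steps. This step's own sum, 15.3 kcal/mol, misses its barrier at B3LYP-D3(BJ)/def2-SVP by 0.2 kcal/mol: within the allowance; without the median added the miss is 0.6 kcal/mol; this step is one of the 136 steps counted.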